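Start with what sits on the reacting atoms in `COC[C:5]#[N+:3][S-:2].C[C:8](c1c(F)c(F)c(F)c(F)c1F)=[O:7]>>COC[C:5]1=[N:3][S:2][O:7][C@:8]1(C)c1c(F)c(F)c(F)c(F)c1F`: C5 carries a methoxymethyl group, and C8 carries a methyl group and a pentafluorophenyl ring. The step drawn here, read from left to right, is a 1,3-dipolar cycloaddition of a nitrile sulfide to a carbonyl group. This way round is one of two ways in which these two partners could add; calculation alone does not settle which way such partners take in an experiment. The nitrile sulfide `COC[C:5]#[N+:3][S-:2]` is a chain of three atoms, C5, N3 and S2, with a triple bond drawn between C5 and N3, a formal plus charge on N3 and a formal minus charge on S2. The methylene carbon of its side chain is bonded to C5, and the ether oxygen stands one atom beyond that carbon. The other molecule, `C[C:8](=[O:7])c1c(F)c(F)c(F)c(F)c1F`, is a ketone, with C8 as its carbonyl carbon and O7 as its oxygen. On the ring bonded to C8, each of the five remaining positions bears a fluorine, including the two right next to the ring carbon that holds C8. Two new bonds are drawn: C5-C8 forms between the two carbons, and S2-O7 forms between the sulfur and the carbonyl oxygen. C8-O7 drops to a single bond. C5-N3 is drawn triple on the left and double on the right. N3 and S2 carry no formal charge in the product `COC[C:5]1=[N:3][S:2][O:7][C@:8]1(C)c1c(F)c(F)c(F)c(F)c1F`. That product holds a five-membered ring of two carbons, one nitrogen, one sulfur and one oxygen. In it, C8 is bonded to four different partners, namely the methyl group, the pentafluorophenyl ring, O7 and C5, and the drawing gives this centre one definite configuration. The zero of every barrier is the separated molecules; every structure stays as optimised in the gas phase; a solvent model changes the energy alone; one level serves throughout, B3LYP-D3(BJ)/def2-SVP, and the energies are electronic. This step's barrier stands at 11.5 kcal/mol in the gas phase and at 13.8 kcal/mol in a conductor-like polarizable continuum model of toluene, a shift of +2.3 kcal/mol with the change of medium. Looking at all 52 counted steps of this class, the shift of the barrier has +1.9 kcal/mol as its median and +1.2 kcal/mol to +2.7 kcal/mol as the span of eight in ten; this step does not belong to those counted and lies within that span; such counts kept out most steps for which a remark of their own is given, as one is above. As for a further step of this class, the barrier in the gas phase plus 1.9 kcal/mol serves as the estimate of the one in the conductor-like model of toluene; that estimate has a margin of 0.8 kcal/mol (so far does the span reach from its median); such a margin leaves the continuum model's own error aside. For the step at hand, 11.5 kcal/mol plus 1.9 kcal/mol gives 13.4 kcal/mol; computed in the conductor-like model of toluene, the barrier is 13.8 kcal/mol; the two lie 0.4 kcal/mol apart, inside the margin; had nothing been added, 2.3 kcal/mol would lie between the two.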